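In the reaction `CC(=O)O[C:4]([CH:3]=[CH2:7])=[CH2:2].c1coc(C[CH:8]=[O:9])c1>>CC(=O)O[C:4]1=[CH:3][CH2:7][C@@H:8](Cc2ccco2)[O:9][CH2:2]1`, the bonds to be made are C7-C8 and C2-O9. C8-O9, C7-C3 and C4-C2 each drop to a single bond, and C3-C4 rises to a double bond. As drawn, from left to right, this step is a hetero-Diels-Alder reaction of a diene with a heterodienophile. C7 and C2 are the two methylene ends of the diene, and C8 and O9 are the carbon and oxygen of the aldehyde group. The drawn product holds a six-membered ring of C2, C4, C3, C7, C8 and O9, with the acetoxy group on C4 and the furylmethyl group on C8. The furan ring is drawn alike on both sides. At the saddle point the reacting atoms form a ring of six atoms, and the transition state is endo. The saddle point and the minima on both sides were optimised at B3LYP-D3(BJ)/def2-SVP, and every other level named below is a single point on those geometries.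

How high is the barrier, and how far does that number differ from level to level? What does the reaction energy come to at each level? What follows is electronic energy at B3LYP-D3(BJ)/def2-SVP in the gas phase, with each barrier counted from the separated molecules, wherever nothing else is named. For the level of the geometry itself, the calculation arrives at a barrier that comes to 18.2 kcal/mol in electronic energy above the separated molecules at B3LYP-D3(BJ)/def2-SVP in the gas phase. The step as a whole comes with a reaction energy that comes to -28.8 kcal/mol in electronic energy between the separate, relaxed molecules of the two sides at B3LYP-D3(BJ)/def2-SVP in the gas phase.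

What do the numbers come to with the dispersion term left out, on the same functional and basis set? That single point yields a barrier that comes to 29.6 kcal/mol in electronic energy above the separated molecules at B3LYP/def2-SVP//B3LYP-D3(BJ)/def2-SVP in the gas phase. For the whole step it yields a reaction energy that comes to -20.5 kcal/mol in electronic energy between the separate, relaxed molecules of the two sides at B3LYP/def2-SVP//B3LYP-D3(BJ)/def2-SVP in the gas phase. In electronic energy in the gas phase, the change from B3LYP-D3(BJ)/def2-SVP to B3LYP/def2-SVP//B3LYP-D3(BJ)/def2-SVP raises the barrier, counted from the separated molecules, by 11.4 kcal/mol.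

And with another basis set? Two are taken in turn, both with the functional and dispersion term of the geometry's level. The first returns a barrier that comes to 16.5 kcal/mol in electronic energy above the separated molecules at B3LYP-D3(BJ)/6-31G(d)//B3LYP-D3(BJ)/def2-SVP in the gas phase. The same single point carries a reaction energy that comes to -29.6 kcal/mol in electronic energy between the separate, relaxed molecules of the two sides at B3LYP-D3(BJ)/6-31G(d)//B3LYP-D3(BJ)/def2-SVP in the gas phase. In electronic energy in the gas phase, the change from B3LYP-D3(BJ)/def2-SVP to B3LYP-D3(BJ)/6-31G(d)//B3LYP-D3(BJ)/def2-SVP lowers the barrier, counted from the separated molecules, by 1.7 kcal/mol. The second brings a barrier that comes to 22.0 kcal/mol in electronic energy above the separated molecules at B3LYP-D3(BJ)/def2-TZVP//B3LYP-D3(BJ)/def2-SVP in the gas phase. Beside it stands a reaction energy that comes to -22.3 kcal/mol in electronic energy between the separate, relaxed molecules of the two sides at B3LYP-D3(BJ)/def2-TZVP//B3LYP-D3(BJ)/def2-SVP in the gas phase. In electronic energy in the gas phase, the change from B3LYP-D3(BJ)/def2-SVP to B3LYP-D3(BJ)/def2-TZVP//B3LYP-D3(BJ)/def2-SVP raises the barrier, counted from the separated molecules, by 3.8 kcal/mol.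

What remains are two levels that each put another functional on that second basis set. The first of them delivers a barrier that comes to 19.4 kcal/mol in electronic energy above the separated molecules at PBE0-D3(BJ)/def2-TZVP//B3LYP-D3(BJ)/def2-SVP in the gas phase. Its counterpart for the whole step is a reaction energy that comes to -32.6 kcal/mol in electronic energy between the separate, relaxed molecules of the two sides at PBE0-D3(BJ)/def2-TZVP//B3LYP-D3(BJ)/def2-SVP in the gas phase. In electronic energy in the gas phase, the change from B3LYP-D3(BJ)/def2-SVP to PBE0-D3(BJ)/def2-TZVP//B3LYP-D3(BJ)/def2-SVP raises the barrier, counted from the separated molecules, by 1.2 kcal/mol. The remaining level delivers a barrier that comes to 25.0 kcal/mol in electronic energy above the separated molecules at M06-2X/def2-TZVP//B3LYP-D3(BJ)/def2-SVP in the gas phase. For the whole step it has a reaction energy that comes to -30.2 kcal/mol in electronic energy between the separate, relaxed molecules of the two sides at M06-2X/def2-TZVP//B3LYP-D3(BJ)/def2-SVP in the gas phase. In electronic energy in the gas phase, the change from B3LYP-D3(BJ)/def2-SVP to M06-2X/def2-TZVP//B3LYP-D3(BJ)/def2-SVP raises the barrier, counted from the separated molecules, by 6.8 kcal/mol.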